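`C[C:3](C(O)[CH:8]([C:9](=O)O)[NH2:5])=[O:4]`

Six atoms make up the ring of reacting atoms at the saddle point: C3, O4, H5, N5, C8 and C9. The step is `C[C:3](C(O)[CH:8]([C:9](=O)O)[NH2:5])=[O:4]>>[H]/[N:5]=[CH:8]/C(O)[C:3](C)([OH:4])[C:9](=O)O`, going from `CC(=O)C(O)C(N)C(=O)O` to `[H]/N=C/C(O)C(C)(O)C(=O)O`.

Reading the drawn structures: the carboxylic acid carbon C9 sits on C8 in the reactant and on C3 in the product. C8-C9 breaks and C9-C3 forms, so the whole acid group migrates from the amine-bearing carbon to the ketone carbon. The amine hydrogen H5 goes the other way round the ring. N5-H5 breaks and O4-H5 forms. That leaves C8-N5, which rises to a double bond, and C3-O4, which drops to a single bond. Net result: ketone plus amine becomes tertiary alcohol plus imine, with the carbon between C3 and C8, the one carrying the hydroxyl group, untouched.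

Two bonds break and two form in the same step, one of them a carbon-carbon bond. How high is the saddle point above the reactant minimum? And how does that number depend on the level used for the energy?

Convention for these notes: what follows is electronic energy at B3LYP-D3(BJ)/def2-SVP in the gas phase wherever nothing else is named, with each barrier counted from the minimum at the reactant end of the path. All geometries come from that one level; the other levels are single points on them.

For the geometry's own level the answer is a barrier of 57.4 kcal/mol in electronic energy above the minimum at the reactant end of the path at B3LYP-D3(BJ)/def2-SVP in the gas phase, and the product side comes out with a reaction energy of 10.6 kcal/mol in electronic energy between the minima at the two ends of the path at B3LYP-D3(BJ)/def2-SVP in the gas phase.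

Same functional and basis set with the dispersion term left off: the single points yield a barrier of 58.9 kcal/mol in electronic energy above the minimum at the reactant end of the path at B3LYP/def2-SVP//B3LYP-D3(BJ)/def2-SVP in the gas phase. Put as a shift, at B3LYP-D3(BJ)/def2-SVP, in electronic energy, the D3(BJ) dispersion term lowers the barrier, counted from the minimum at the reactant end of the path, by 1.5 kcal/mol.

Next level in the list: the step has a barrier of 62.6 kcal/mol in electronic energy above the minimum at the reactant end of the path at M06-2X/def2-TZVP//B3LYP-D3(BJ)/def2-SVP in the gas phase, paired with a reaction energy of 9.3 kcal/mol in electronic energy between the minima at the two ends of the path at M06-2X/def2-TZVP//B3LYP-D3(BJ)/def2-SVP in the gas phase. Against the starting level, going from B3LYP-D3(BJ)/def2-SVP to M06-2X/def2-TZVP//B3LYP-D3(BJ)/def2-SVP, in electronic energy in the gas phase, raises the barrier, counted from the minimum at the reactant end of the path, by 5.2 kcal/mol.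

Final level: here I note a barrier of 62.1 kcal/mol in electronic energy above the minimum at the reactant end of the path at ωB97M-V/def2-TZVP//B3LYP-D3(BJ)/def2-SVP in the gas phase, along with a reaction energy of 10.1 kcal/mol in electronic energy between the minima at the two ends of the path at ωB97M-V/def2-TZVP//B3LYP-D3(BJ)/def2-SVP in the gas phase. For the shift, going from B3LYP-D3(BJ)/def2-SVP to ωB97M-V/def2-TZVP//B3LYP-D3(BJ)/def2-SVP, in electronic energy in the gas phase, raises the barrier, counted from the minimum at the reactant end of the path, by 4.7 kcal/mol.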